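`Fc1cc(F)cc(-c2ccc[c:4]([N:8]=[N+:2]=[N-:9])[n:1]2)c1>>Fc1cc(F)cc(-c2ccc[c:4]3[n:8][n:2][n:9][n:1]23)c1`

`c1cc(-c2ccoc2)[n:1][c:4]([N:8]=[N+:2]=[N-:9])c1>>c1cc(-c2ccoc2)[n:1]2[n:9][n:2][n:8][c:4]2c1`

Taken from left to right as drawn, each of the two reactions is an azide-tetrazole ring closure.

One change between left and right, in both reactions: a new bond N1-N9 closes. Left-hand sides first. The 3,5-difluorophenyl member and the 3-furyl member each start as a pyridine ring carrying an azide chain on C4, with the atoms running N8, N2, N9 outward from the ring. C4 is bonded to the ring nitrogen N1, and N9 is the free end of the chain. As drawn, N2 carries a formal positive charge and N9 a formal negative one.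

Right-hand sides: each product is a fused bicycle, with a five-membered tetrazole ring sharing one edge with the six-membered ring. The tetrazole ring runs C4, N8, N2, N9, N1, and its shared edge is C4-N1. Both formal charges are gone, and C4-N8 gains double-bond character. As drawn, no bonded pair of atoms on the left comes apart on the right.

The one group that is changed: 3,5-difluorophenyl in one member, 3-furyl in the other. On both sides it stands on the ring carbon bonded to N1, on the other side of N1 from C4. That puts the group next to an atom whose bonds change, one atom away from N1. On the right-hand side, N1 is the ring-fusion nitrogen, and the group stands beside the tetrazole ring.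

Lower means further towards the negative; at 1.0 kcal/mol or less apart, two reaction energies are too close to call; only the level changes; the reaction energies stay electronic and in the gas phase; both reaction energies are defined alike: the difference between the reactant and the product, each at its lowest located minimum, with the left-hand side subtracted; the same structures, those optimised at B3LYP-D3(BJ)/def2-SVP, are used at both levels.

The 3,5-difluorophenyl member's reaction energy at B3LYP-D3(BJ)/def2-SVP amounts to 4.1 kcal/mol, the 3-furyl member's to 0.0 kcal/mol; the two differ by 4.1 kcal/mol, with the 3-furyl member the lower.

The 3,5-difluorophenyl member has a reaction energy of 3.8 kcal/mol at B3LYP-D3(BJ)/def2-TZVP, the 3-furyl member one of 0.3 kcal/mol; the two differ by 3.5 kcal/mol, with the 3-furyl member the lower.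

Run the 3-furyl member's reaction forwards and the 3,5-difluorophenyl member's backwards, on paper: the energy of that exchange is the 3-furyl member's reaction energy less the 3,5-difluorophenyl member's.

Putting B3LYP-D3(BJ)/def2-TZVP in place of B3LYP-D3(BJ)/def2-SVP shifts the 3,5-difluorophenyl member's reaction energy by -0.3 kcal/mol and the 3-furyl member's by +0.3 kcal/mol; the difference between the two changes by 0.6 kcal/mol, from -4.1 kcal/mol to -3.5 kcal/mol.

For 447 counted pairs from 391 reactions of the class, signs aside, the median is 0.1 kcal/mol for a reaction energy's shift and 0.1 kcal/mol for a difference's change, and 0.3 kcal/mol bounds the change in eight pairs out of ten; a lower member can be named at B3LYP-D3(BJ)/def2-SVP in 162 pairs: at B3LYP-D3(BJ)/def2-TZVP the same member is lower in 153, the other in none, and the call is too close in 9; the pairs counted for the class include this pair.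

In the case of one more pair from this class, estimate the difference at B3LYP-D3(BJ)/def2-TZVP by the one at B3LYP-D3(BJ)/def2-SVP; eight times out of ten the two lie within 0.3 kcal/mol; the ranking is kept in 153 of 162 ranked pairs; in this class one reaction energy alone shifts no more than a difference changes: 0.1 kcal/mol against 0.1 kcal/mol in the median; agreement between the two settings is counted; the accuracy of either level is a separate matter.

Carried over unchanged, this pair's difference would be off by 0.6 kcal/mol, outside the 0.3 kcal/mol allowed; the ranking is the same both times: the 3-furyl member lies lower at B3LYP-D3(BJ)/def2-SVP and at B3LYP-D3(BJ)/def2-TZVP.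

How often such an estimate holds was counted on some computed cases of the class; for further cases it may hold less often.

B3LYP-D3(BJ)/def2-TZVP puts the reaction energy too high: on the same geometries ωB97M-V/def2-TZVP gives -4.7 kcal/mol for the 3-furyl member. In electronic energy that step is therefore downhill, not uphill.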